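Start with me at the reactant end of the path, and keep the reaction as drawn in front of you: `C/[C:5](=[N:6]/[C-:3]=[NH2+])[CH2:1][CH2:4]N>>C[C:5](/[N:6]=[C:3](/N)[CH2:4]N)=[CH2:1]`. Read the left side atom by atom. C5 carries a methyl group, is joined to C1 and has a double bond to N6. C1 is a methylene carbon joined to C4, and C4 is a methylene carbon that bears an amino group. N6 is joined to C3. C3 carries a formal negative charge and has a double bond to a nitrogen with a formal positive charge. That nitrogen holds two hydrogens. On the right side you find no formal charges at all. C5 now has its double bond to C1, and C3 carries two groups, an amino group and C4 with its own amino group. Compare the two sides and you can name what changes. C4-C3 forms and C4-C1 breaks, so C4, with its amino group, passes from C1 to C3. C5-C1 and N6-C3 rise to double bonds, and C5-N6 drops to a single bond, as does the bond from C3 to the nitrogen that carried the positive charge.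

Two conventions, and then we walk the path. Energies are given in electronic energy at B3LYP-D3(BJ)/def2-SVP in the gas phase, unless something else is named, and a barrier is counted from the minimum at the reactant end of the path. In addition, the bond orders are of Wiberg's kind, in the IAO basis and the charges are IAO charges.

Where does the transition state lie? The transition state lies at 44% of the stretch of the path in which the bonds change. Look at C4-C3 and C4-C1 there: at 44% of the stretch of the path in which the bonds change the electronic energy at B3LYP-D3(BJ)/def2-SVP in the gas phase is 50.4 kcal/mol above the minimum at the reactant end of the path, with C4-C3 at 2.58 Å (bond order 0.29), C4-C1 at 2.52 Å (0.29). How high is that barrier? The calculation gives a barrier in electronic energy above the minimum at the reactant end of the path at B3LYP-D3(BJ)/def2-SVP in the gas phase that comes to 50.4 kcal/mol. Beside it stands a barrier in electronic energy above the minimum at the reactant end of the path at ωB97M-V/def2-TZVP//B3LYP-D3(BJ)/def2-SVP in the gas phase that comes to 54.3 kcal/mol. Seen whole, the path has a single stage.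

Do C4-C3 and C4-C1 change together, or one after the other? Along the path C4-C1 changes before C4-C3. At which point of the stretch is each of them half changed? C4-C1 is half changed at 32% of the stretch of the path in which the bonds change, and C4-C3 is half changed at 58% of that stretch. Which of the two has come further at the transition state? At the transition state, C4-C1 is further along than C4-C3.

Now stay with C4, and read C4-C3 and C4-C1 once more: at 99% of the stretch of the path in which the bonds change the electronic energy at B3LYP-D3(BJ)/def2-SVP in the gas phase is 0.6 kcal/mol below the minimum at the reactant end of the path, with C4-C3 at 1.77 Å (bond order 0.86), C4-C1 at 2.93 Å (0.01). At 99% of that stretch the path is not yet at its end: the energy there lies 21.6 kcal/mol above the minimum at the product end of the path. The step as a whole has a reaction energy in electronic energy between the minima at the two ends of the path at B3LYP-D3(BJ)/def2-SVP in the gas phase that comes to -22.2 kcal/mol.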